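Which bonds have to break, and which have to be made, in `C[C@@H:2]1[S:1][CH:9]=[C:5]1C1OCCO1>>C/[CH:2]=[C:5](\C1OCCO1)[CH:9]=[S:1]`? Read off the drawing, S1-C2 breaks. C5-C2 rises to a double bond, S1-C9 rises to a double bond, and C9-C5 drops to a single bond. The step drawn here, read from left to right, is a four-electron ring opening of a 2H-thiete. The reactant's ring has four atoms, S1, C2, C5 and C9. The methyl group stands on C2 and the dioxolane ring on C5, and both groups stay on those carbons in the product.

The drawing is silent on what the opening costs, so a sceptic has three things to ask. How high is the barrier? Where does the product lie against the reactant? And what do those two numbers come to at other levels?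

The saddle point and the minima on both sides were optimised at B3LYP-D3(BJ)/def2-SVP, and every other level here is a single point on those structures. Unless something else is named, barriers are counted from the reactant at its lowest located minimum and given in electronic energy, in the gas phase, at B3LYP-D3(BJ)/def2-SVP. For the climb to the saddle point the calculation finds a barrier of 21.5 kcal/mol above the reactant at its lowest located minimum, in electronic energy at B3LYP-D3(BJ)/def2-SVP in the gas phase. The open-chain product comes in with a reaction energy of -7.1 kcal/mol between the reactant and the product, each at its lowest located minimum, in electronic energy at B3LYP-D3(BJ)/def2-SVP in the gas phase.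

That leaves the third question open. What has to be known now is what a second level makes of the same structures, so take B3LYP/6-31G(d). Its single points give a barrier of 21.3 kcal/mol above the reactant at its lowest located minimum, in electronic energy at B3LYP/6-31G(d)//B3LYP-D3(BJ)/def2-SVP in the gas phase. For the whole step they return a reaction energy of -7.5 kcal/mol between the reactant and the product, each at its lowest located minimum, in electronic energy at B3LYP/6-31G(d)//B3LYP-D3(BJ)/def2-SVP in the gas phase. In electronic energy in the gas phase, the change from B3LYP-D3(BJ)/def2-SVP to B3LYP/6-31G(d)//B3LYP-D3(BJ)/def2-SVP moves the barrier, counted from the reactant at its lowest located minimum, by 0.2 kcal/mol: the two values count as about the same.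

One level remains to be checked: what does M06-2X/6-31G(d) give on these structures? The climb comes out as a barrier of 27.0 kcal/mol above the reactant at its lowest located minimum, in electronic energy at M06-2X/6-31G(d)//B3LYP-D3(BJ)/def2-SVP in the gas phase. For the whole step the single points return a reaction energy of -3.1 kcal/mol between the reactant and the product, each at its lowest located minimum, in electronic energy at M06-2X/6-31G(d)//B3LYP-D3(BJ)/def2-SVP in the gas phase. In electronic energy in the gas phase, the change from B3LYP-D3(BJ)/def2-SVP to M06-2X/6-31G(d)//B3LYP-D3(BJ)/def2-SVP raises the barrier, counted from the reactant at its lowest located minimum, by 5.5 kcal/mol.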